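How high are the barriers of the two ways in which this azide and this terminal alkyne can close a triazole ring, and how do the two transition states compare?

In the azide `COC[N:4]=[N+:8]=[N-:2]` a methoxymethyl group sits on N4, N8 is the central nitrogen, and the terminal nitrogen N2 carries no substituent. In the alkyne `COC[C:5]#[CH:9]` a methoxymethyl group sits on C5, and C9 carries a hydrogen. In each partner the ether oxygen is separated from the reacting atom by one carbon. Both paths use the same four reacting atoms, N4 and N2 of the azide and C5 and C9 of the alkyne, and only the pairing differs. N8 makes no new bond and stays between N4 and N2.

The substituted carbon at substituted nitrogen path is drawn as `COC[N:4]=[N+:8]=[N-:2].COC[C:5]#[CH:9]>>COC[n:4]1[n:8][n:2][cH:9][c:5]1COC`. Here N4-C5 and N2-C9 form, giving `COC[n:4]1[n:8][n:2][cH:9][c:5]1COC`, and the two methoxymethyl groups stand on the adjacent ring atoms N4 and C5. On the substituted carbon at terminal nitrogen path, N4-C9 and N2-C5 form, giving `COC[n:4]1[n:8][n:2][c:5](COC)[cH:9]1`, and C9 stands between N4 and C5. Each product has a five-membered ring of three nitrogens and two carbons.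

The forecaster reasoned that the ether oxygen was too remote to exert more than a weak pull on either partner. It reasoned that the small difference between the paths would come mostly from the two methoxymethyl groups. At the transition state of the first path these groups would already be pushed toward each other across the forming N4-C5 bond. The forecaster thought that the groups could rotate apart to some degree. It judged that both forming bonds on the other path would be less encumbered. The forecaster expected that the substituted carbon at terminal nitrogen path would have the lower barrier.

Energies are given in electronic energy at ωB97M-V/def2-TZVP//B3LYP-D3(BJ)/def2-SVP in the gas phase and a barrier is counted from the separated molecules, unless something else is named. The blind forecast that the substituted carbon at terminal nitrogen path would have the lower barrier does not hold: the barrier in electronic energy above the separated molecules at ωB97M-V/def2-TZVP//B3LYP-D3(BJ)/def2-SVP in the gas phase on the substituted carbon at substituted nitrogen path, 17.1 kcal/mol, and that on the substituted carbon at terminal nitrogen path, 17.9 kcal/mol, are about the same.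

How far have the new bonds come at each transition state? The bond orders are of Wiberg's kind, in the IAO basis and the charges are IAO charges, at B3LYP-D3(BJ)/def2-SVP. The optimised structure for the pairing of N4 with C5 has N4-C5 at 2.19 Å and N2-C9 at 2.15 Å at the transition state of the substituted carbon at substituted nitrogen path. On the progress of these two bonds, N2-C9 and N4-C5 are about equally far along at the transition state of the substituted carbon at substituted nitrogen path. The optimised structure for the pairing of N4 with C9 has N4-C9 at 2.17 Å and N2-C5 at 2.20 Å at the transition state of the substituted carbon at terminal nitrogen path. Here too the calculation compares the two new bonds, and N4-C9 and N2-C5 are about equally far along at the transition state of the substituted carbon at terminal nitrogen path. As for the position along the reaction coordinate, the transition state is early in both paths.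

Now the two barriers go side by side, each counted from the same separated molecules. In the calculation, the barrier in electronic energy above the separated molecules at ωB97M-V/def2-TZVP//B3LYP-D3(BJ)/def2-SVP in the gas phase of the substituted carbon at terminal nitrogen path and that of the substituted carbon at substituted nitrogen path lie 0.8 kcal/mol apart, which counts as about the same. The substituted carbon at substituted nitrogen path and the substituted carbon at terminal nitrogen path lie too close to name a winner.

What do the charges on the reacting atoms look like? On the alkyne carbons the optimised structure carries -0.03 e on C5 at the transition state of the substituted carbon at substituted nitrogen path and -0.22 e on C9. With the opposite pairing the same two carbons carry -0.06 e on C5 at the transition state of the substituted carbon at terminal nitrogen path and -0.20 e on C9. At the azide ends, the two paths are about the same in the charge on N4 and the charge on N2, all at the transition state.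

Two comparisons remain, one on the products and one on the energies at the level of the geometries. For the two triazole rings, the reaction energy in electronic energy between the separate, relaxed molecules of the two sides at ωB97M-V/def2-TZVP//B3LYP-D3(BJ)/def2-SVP in the gas phase on the substituted carbon at terminal nitrogen path, -75.8 kcal/mol, is higher than that on the substituted carbon at substituted nitrogen path, -77.0 kcal/mol. Finally, the barrier in electronic energy above the separated molecules at B3LYP-D3(BJ)/def2-SVP in the gas phase on the substituted carbon at substituted nitrogen path, 10.4 kcal/mol, is lower than that on the substituted carbon at terminal nitrogen path, 12.2 kcal/mol.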